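How high is the barrier when the substrate takes up the isobutyryl group, and what does the transition state look like?

Let us look at the drawing first. `C([C@H]1CCN([C@@H](CC)C(=O)N)C1=O)[OH:3].[n+:9]1([C:7](C(C)C)=O)ccc(N2CCCC2)cc1.[O-:2]C(C(C)C)=O>>[C@@H]1(C[O:3][C:7](C(C)C)=O)C(=O)N([C@@H](CC)C(N)=O)CC1.CC(C)C(=O)[OH:2].N1(c2cc[n:9]cc2)CCCC1`

On the left stand three species. The substrate carries a primary hydroxyl group, with O3 bonded to H3. The isobutyryl pyrrolidinopyridinium has its carbonyl carbon C7 bonded to the positively charged ring nitrogen N9. The isobutyrate has its negative charge on O2. On the right, O3 is bonded to C7 in an ester, the former H3 is bonded to O2 in the acid, and N9 is a neutral ring nitrogen. Reading the two sides against each other, O3-C7 forms, H3-O2 forms, C7-N9 breaks and O3-H3 breaks. What happens here is an acyl transfer from an acyl pyridinium ion to an alcohol, with a carboxylate taking the proton.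

What would somebody reason from the drawing alone? The forecaster saw the structures, the bonds that change, the method and the questions, but no number. The forecaster pictured O3 attacking C7 with O2 acting as a general base on H3. It reasoned that electrostatics would strongly stabilise the ion pair of the reactants. The forecaster judged that the pyrrolidino group would make the acyl pyridinium less electrophilic and the pyridine a poorer leaving group than an unsubstituted one. The forecaster thought the growing neutralisation of charge would help greatly once the proton moved to the carboxylate. It expected the barrier to be chiefly the cost of reorganising the ion pair and pyramidalising C7. At the transition state it expected the proton to be largely delivered to O2, because a carboxylic acid would form while O3 developed alkoxide-like character. H3-O2 should lie close to a normal hydroxyl bond. O3-C7 should be partly formed and should lie between a finished single bond and van der Waals contact.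

Now let us put numbers on all this. Coordinates and energies come from OrbMol v2, which is a neural network potential. The potential approximates ωB97M-V/def2-TZVPD. Every electronic energy includes a correction from a small network trained on related steps at the potential's target DFT level. Gas-phase electronic energy is meant, counted from the minimum on the reactant side; at the start of the path the molecules form a single complex.

Your first question has a direct answer: this step has an activation barrier of 15.2 kcal/mol. The blind guess of 12.0 kcal/mol for the barrier came out 3.2 kcal/mol too low. Overall, the step carries a reaction energy of -7.2 kcal/mol from one end of the path to the other, the products staying together as one complex. The barrier starts from a single arrangement and conformer of the partners, and a lower one is not ruled out.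

Your second question needs the bonds one at a time. Take the bonds that break: the computation shows a C7-N9 distance of 1.47 Å at the start of the path and O3-H3 at 0.99 Å in the path's first minimum. Next come C7-N9 at 1.55 Å in the transition state and O3-H3 at 1.12 Å at the saddle. The bond orders are of Wiberg's kind, taken from GFN2-xTB. The same bonds carry a bond order of 0.80 for C7-N9 at the saddle and a bond order of 0.50 for O3-H3.

Turn now to the bonds that form. The ester linkage shows O3-C7 of length 1.36 Å at the end of the path. For the attacking oxygen, the optimised structure has O3-C7 at 1.89 Å in the transition state. The guess of 1.70 Å for O3-C7 proved 0.19 Å too short. That contact carries a bond order of 0.34 for O3-C7.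

Last comes the proton's new partner, with a bond order of 0.32 for H3-O2. The acid shows H3-O2 at 0.98 Å at the product end of the path. The proton's contact with the carboxylate shows H3-O2 of length 1.31 Å at the transition state. The forecast of 1.12 Å for H3-O2 turned out 0.19 Å too short. Electronic energies contain no zero-point energy, and a hydrogen moves in this step. Not drawn is a hydrogen bond at the start and at the transition state, from a hydrogen on nitrogen of the substrate that stays on its atom to O2. At the end of this path the pyridine has left the carbon; a shallow tetrahedral adduct on the way is not ruled out at the reference level.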